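How high is the barrier of the step `c1(C(/[CH:5]=[CH:6]/c2ccc(C)o2)=O)c(c2ccoc2c(c1O)CN1CCN(C)CC1)OC.C1[CH:9]=[CH:4][CH:2]=[CH:8]1>>C1[C@H:9]2[CH:4]=[CH:2][C@@H:8]1[C@@H:5](C(=O)c1c(c(c3c(c1OC)cco3)CN1CCN(CC1)C)O)[C@@H:6]2c1oc(cc1)C`, and how long are C6-C9 and C5-C8 at its transition state?

The forecaster thought that C6-C9 and C5-C8 should form in one transition state but at different rates. The forecaster was shown the structures, the changing bonds, the method and what was asked, but no number. The forecaster reasoned that the ketone should polarise the alkene and make C6 the electrophilic end. It reasoned that C6-C9 should therefore be ahead of C5-C8. The forecaster argued that the neighbouring hydroxyl group should act on the carbonyl oxygen as a small built-in acid and increase both the polarisation and the reactivity. Against this, the methylfuran ring on C6 should push density into the alkene and lose its conjugation as C6 pyramidalised. The forecaster concluded that the difference between the two bonds should be moderate.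

The forecaster judged that cyclopentadiene should be a very reactive diene toward simple enones in the gas phase. The beta substituent and the lost conjugation should raise the barrier. The aryl ring might also donate into the carbonyl and twist slightly, and that should temper activation. Dispersion contact between the diene and the large aromatic substrate should lower the barrier again, and the assisted carbonyl should do the same. The forecaster assumed that no entropy penalty should apply. The forecaster guessed a figure for the barrier and a length for each of C6-C9 and C5-C8, expecting C6-C9 to be the shorter.

Read left to right, the step is a Diels-Alder reaction.

The coordinates and energies were taken from the neural network potential OrbMol v2. The potential imitates ωB97M-V/def2-TZVPD. A small network taught on like steps at the potential's target DFT level corrected geometries and energies alike.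

Barriers count from the isolated molecules, as gas-phase electronic energy.

The calculation gives an activation barrier of 12.1 kcal/mol. The blind forecast of 12.0 kcal/mol for the barrier was 0.1 kcal/mol too low. The reaction as a whole comes out with a -27.2 kcal/mol reaction energy between the isolated, relaxed molecules of the two sides. The path started from one starting conformer.

Now the bonds. Between the two drawn sides, C6-C9 and C5-C8 form, C5-C6, C9-C4 and C2-C8 each drop to a single bond, and C4-C2 becomes double. In the product the new bonds appear as C6-C9 measuring 1.56 Å at the product end and C5-C8 measuring 1.57 Å at the path's end.

GFN2-xTB supplied the Wiberg bond orders and the charges. The forming bonds appear as C6-C9 with a bond order of 0.33 in the transition structure and C5-C8 with a bond order of 0.27. On the substrate side the structure has C5-C6 with a bond order of 1.40. On the cyclopentadiene side it has C9-C4 with a bond order of 1.45, C4-C2 with a bond order of 1.40 and C2-C8 with a bond order of 1.48.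

For the distances, the optimised structure has C6-C9 measuring 2.16 Å at the transition state. The guess of 2.12 Å for C6-C9 turned out 0.04 Å too short. Next comes C5-C8 measuring 2.26 Å in the transition structure. The guess of 2.38 Å for C5-C8 proved 0.12 Å too long.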